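What can be read off the structures before any number is asked for? The dipole `C=C/[CH:6]=[N+:5](/C)[O-:9]` has a vinyl group on C6, and C6 is bonded to N5, which carries a methyl group and O9. The alkene `CS(=O)(=O)[C:4](C)=[CH2:3]` has a methylene end at C3, while C4 bears a methyl group and a methylsulfonyl group. The drawn step is `C=C/[CH:6]=[N+:5](/C)[O-:9].CS(=O)(=O)[C:4](C)=[CH2:3]>>C=C[C@H:6]1[N:5](C)[O:9][C@@:4](C)(S(C)(=O)=O)[CH2:3]1`: C6-C3 forms, O9-C4 forms, and a ring of five atoms closes. The second member uses `CC(=O)[C:4](C)=[CH2:3]`, with an acetyl group on C4 in place of the methylsulfonyl group. The one change sits on C4, an atom that takes on a new bond.

What should such a swap do? The forecaster reasoned that the acetyl group would lower the empty orbital of the alkene through direct overlap. It thought that this group would also delocalize a negative charge gathering on C4. The forecaster judged that the methylsulfonyl group would withdraw mainly through induction, without that planar conjugation. It reasoned that the tetrahedral sulfur would also stand in the way of the oxygen arriving at C4. It concluded that the acetyl member would have the lower barrier, and it guessed a definite gap between the two.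

First the convention: unless something else is named, an energy here is an electronic energy at ωB97M-V/def2-TZVP on geometries from B3LYP-D3(BJ)/def2-SVP in the gas phase and a barrier is counted from the separated molecules. The members are compared by their exo transition states, and the endo ones are left out. The blind forecast that the acetyl member would have the lower barrier does not hold: the barrier in electronic energy above the separated molecules at ωB97M-V/def2-TZVP//B3LYP-D3(BJ)/def2-SVP in the gas phase for the methylsulfonyl member, 11.6 kcal/mol, is lower than that for the acetyl member, 13.6 kcal/mol. On the size of the gap, the blind forecast of 2.0 kcal/mol for the gap by which the acetyl member would lie below the other, both barriers taken in electronic energy above the separated molecules at ωB97M-V/def2-TZVP//B3LYP-D3(BJ)/def2-SVP in the gas phase, came out 4.0 kcal/mol too large. Put as one difference between the members, the barrier in electronic energy above the separated molecules at ωB97M-V/def2-TZVP//B3LYP-D3(BJ)/def2-SVP in the gas phase of the methylsulfonyl member lies 2.0 kcal/mol below that of the acetyl member.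

What has to be known next is how each transition state is built. Terms come before numbers: bond orders are Wiberg bond orders in the IAO basis and charges are IAO charges, at B3LYP-D3(BJ)/def2-SVP. Where on the path does each member stand? The transition state is central in both members.

The group sits on C4, an end of O9-C4. That bond is the one to ask about, then C6-C3. Do the members part on either bond, or on the charges at C6 and O9? The two members are about the same in the share of its change in bond order that C6-C3 has made, the share of its change in bond order that O9-C4 has made, the charge on C6 and the charge on O9, all at the transition state. How do the two bonds of the acetyl member stand against each other? At the transition state of the acetyl member, C6-C3 is further along than O9-C4.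

What charge sits on C4, the atom that carries the group? The charge on C4 at the transition state of the methylsulfonyl member, -0.13 e, is more negative than that at the transition state of the acetyl member, 0.01 e. And on its neighbour C3? The charge on C3 at the transition state of the methylsulfonyl member, -0.32 e, is more negative than that at the transition state of the acetyl member, -0.29 e.

Where does the step end? The reaction energy in electronic energy between the separate, relaxed molecules of the two sides at ωB97M-V/def2-TZVP//B3LYP-D3(BJ)/def2-SVP in the gas phase for the acetyl member, -33.2 kcal/mol, and that for the methylsulfonyl member, -33.8 kcal/mol, are about the same.

One check remains: how far does the effect on the barrier hang on the method? The barrier in electronic energy above the separated molecules at B3LYP-D3(BJ)/def2-SVP in the gas phase for the acetyl member, 8.8 kcal/mol, is higher than that for the methylsulfonyl member, 5.5 kcal/mol.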